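I write the step down as drawn: `[Cl:3][c:4]1n(Cc2ccc(C(F)(F)F)cc2)c2cc(c(cc2n1)Cl)Cl.c1ccc[n-:5]1>>c12c(cc(Cl)c(Cl)c1)n([c:4](-[n:5]1cccc1)n2)Cc1ccc(C(F)(F)F)cc1.[Cl-:3]`.

The forecaster thought C4 strongly activated because it carried the chlorine between two ring nitrogens. It reasoned that the pyrrolide was a weak, delocalised anion and that its attack would meet a barrier. It assumed that chloride would leave far more readily than pyrrolide. It concluded that any adduct would have little lifetime. The forecaster expected one transition state for the whole step. It pictured the carbon-chlorine bond as stretched there and the new bond as clearly longer than in the product. It assumed that the partners would first bind firmly through contacts with benzylic and aromatic hydrogens. It argued that part of that binding would be given up. It reasoned that the pyrrolide's charge would also be pulled away from its ring. Those two costs should make up the barrier.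

Now I read the drawing for myself. In the substrate, C4 lies between two ring nitrogens and bears Cl3. One of these nitrogens carries a benzyl group, and that group has the trifluoromethyl group on its ring. The pyrrolide bears its negative charge on N5. In the product, N5 is bonded to C4, and Cl3 is chloride. C4-N5 forms and C4-Cl3 breaks. I commit to that reading.

In kind, the step is an attack of an anion on a halogen-bearing aromatic carbon.

OrbMol v2 (a neural network potential) supplied structures and energies. Gas-phase electronic energy is meant, measured from the complex of the two partners, unless noted.

I ask how high the barrier stands. This step has a barrier that comes to 5.8 kcal/mol. The blind guess of 15.0 kcal/mol for the barrier proved 9.2 kcal/mol too high. The barrier comes from a single initial conformer.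

Then the balance of the step. Here I find a -46.9 kcal/mol reaction energy from the first minimum to the last, where the products remain together as one complex.

Now I turn to the structures. Wiberg bond orders and charges stem from GFN2-xTB.

I take the forming bond now. The calculation finds C4-N5 measuring 1.38 Å in the path's last minimum. Against that stands a C4-N5 distance of 2.12 Å in the transition state. The guess of 1.85 Å for C4-N5 turned out 0.27 Å too short.

I want both bonds in one picture. The saddle point carries a C4-N5 bond order of 0.31 and a C4-Cl3 bond order of 0.94.

One length remains, on the bond that breaks. The optimised structures show C4-Cl3 of length 1.71 Å at the path's reactant end. Beside it I set a C4-Cl3 distance of 1.74 Å at the saddle point. The forecast of 2.05 Å for C4-Cl3 ended up 0.31 Å too long. The potential stands in for ωB97M-V/def2-TZVPD. A shift fitted to DFT on related steps lowered the energy of the saddle point by three tenths of a kcal/mol.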